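For the step `Fc1c(F)c(F)c([C:3]#[N+:4][CH-:2][C:8]2=[C:10]([CH3:5])CCC2)c(F)c1F>>Fc1c(F)c(F)c(/[CH:3]=[N:4]/[CH:2]=[C:8]2/CCC[C:10]2=[CH2:5])c(F)c1F`, how high is the barrier at each level of theory used here, and how far does each value lie from the value at the level of the geometry?

H5-C3 has to form and H5-C5 has to break. In the reactant, C5 is a methyl carbon on C10, and C10 is double-bonded to C8. C8 carries C2, which bears the formal negative charge, and C2 is joined to N4, which bears the formal positive charge. N4 is triple-bonded to C3, the carbon that holds the pentafluorophenyl ring. C8 and C10 are both members of a five-membered carbocycle. On the way to the product, C5-C10 rises to a double bond, C10-C8 drops to a single bond, C8-C2 rises to a double bond and C3-N4 drops to a double bond. As drawn, from left to right, this step is a [1,6] shift of hydrogen from a methyl group, cis to the dipole on the far carbon of the vinyl group, to the nitrile carbon of a C-vinyl nitrile ylide, giving a 2-azatriene.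

The saddle point and the minima on both sides were optimised at B3LYP-D3(BJ)/def2-SVP, in the gas phase, and every other level is a single point on those geometries. What does each level give for the barrier of this step? What does each give for its reaction energy? And how far does each barrier lie from the one at the level of the geometry?

Unless something else is named, barriers are counted from the reactant at its lowest located minimum and given in electronic energy, in the gas phase, at B3LYP-D3(BJ)/def2-SVP. The passage of H5 from C5 to C3 has a barrier of 15.2 kcal/mol in electronic energy above the reactant at its lowest located minimum at B3LYP-D3(BJ)/def2-SVP in the gas phase. Another basis set on those geometries yields a barrier of 15.5 kcal/mol in electronic energy above the reactant at its lowest located minimum at B3LYP-D3(BJ)/6-31G(d)//B3LYP-D3(BJ)/def2-SVP in the gas phase. A second functional, again on those geometries, yields a barrier of 13.7 kcal/mol in electronic energy above the reactant at its lowest located minimum at PBE0-D3(BJ)/def2-SVP//B3LYP-D3(BJ)/def2-SVP in the gas phase. The remaining level, with its own functional and its own basis set, yields a barrier of 19.0 kcal/mol in electronic energy above the reactant at its lowest located minimum at M06-2X/def2-TZVP//B3LYP-D3(BJ)/def2-SVP in the gas phase.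

Now the reaction energies, in the same order of levels. The step as drawn comes with a reaction energy that comes to -20.9 kcal/mol in electronic energy between the reactant and the product, each at its lowest located minimum at B3LYP-D3(BJ)/def2-SVP in the gas phase. The calculation with the other basis set has a reaction energy that comes to -21.9 kcal/mol in electronic energy between the reactant and the product, each at its lowest located minimum at B3LYP-D3(BJ)/6-31G(d)//B3LYP-D3(BJ)/def2-SVP in the gas phase. The second functional yields a reaction energy that comes to -20.4 kcal/mol in electronic energy between the reactant and the product, each at its lowest located minimum at PBE0-D3(BJ)/def2-SVP//B3LYP-D3(BJ)/def2-SVP in the gas phase. The remaining level ends with a reaction energy that comes to -22.6 kcal/mol in electronic energy between the reactant and the product, each at its lowest located minimum at M06-2X/def2-TZVP//B3LYP-D3(BJ)/def2-SVP in the gas phase.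

That leaves the shifts of the barrier. Take the basis set to begin with: with B3LYP-D3(BJ)/def2-SVP as the reference, B3LYP-D3(BJ)/6-31G(d)//B3LYP-D3(BJ)/def2-SVP moves the barrier, counted from the reactant at its lowest located minimum, by no more than 0.3 kcal/mol, in electronic energy in the gas phase: the two values count as about the same. Then the second functional: with B3LYP-D3(BJ)/def2-SVP as the reference, PBE0-D3(BJ)/def2-SVP//B3LYP-D3(BJ)/def2-SVP gives a barrier, counted from the reactant at its lowest located minimum, that is 1.5 kcal/mol lower, in electronic energy in the gas phase. For the remaining level, with B3LYP-D3(BJ)/def2-SVP as the reference, M06-2X/def2-TZVP//B3LYP-D3(BJ)/def2-SVP gives a barrier, counted from the reactant at its lowest located minimum, that is 3.8 kcal/mol higher, in electronic energy in the gas phase.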